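The bonds to be made in `C[C:9](=[CH2:7])/[CH:5]=[CH:6]/C.CN(C)C(=O)[C:2]#[CH:3]>>CN(C)C(=O)[C:2]1=[CH:3][CH2:7][C:9](C)=[CH:5][C@@H:6]1C` are C7-C3 and C6-C2. No bond has to break outright; what gives way is multiple bonding. C7-C9 and C5-C6, both double as drawn, each drop to a single bond. C9-C5 rises to a double bond, and C3-C2, a triple bond as drawn, is a double bond in the product.

What stands where on the two reactants? C7 is the methylene end of the diene, C9 carries a methyl group, and C6 carries the other methyl group. C2 carries the dimethylamide group, and C3 carries a hydrogen. C7 joins C3 and C6 joins C2, so a ring closes: the product as drawn has a ring of the six carbons C2, C3, C7, C9, C5 and C6.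

As drawn, from left to right, this step is a Diels-Alder reaction with an alkyne as the dienophile. Turning an acyl group about its bond to the alkyne carbon can give more than one saddle point, and only one of them is given here, so its barrier is not shown to be the lowest; a check of eight reactions of amide, aldehyde, trifluoromethyl ketone and diester alkynes (b3lyp-d3bj with def2-svp, up to five starts each) found two to four, the two lowest about the same in height on six, close on two.

Where do the structures for the energies come from? The saddle point and the minima on both sides were optimised at B3LYP-D3(BJ)/def2-SVP. Each other level in this account is a single point on those structures.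

How high is the barrier at the level of the optimisation? From here on, unless something else is named, barriers are counted from the separated molecules and given in electronic energy, in the gas phase, at B3LYP-D3(BJ)/def2-SVP. The calculation arrives at a barrier of 10.6 kcal/mol at B3LYP-D3(BJ)/def2-SVP in the gas phase, in electronic energy, above the separated molecules. And what separates the two sides of the step? Beside that barrier stands a reaction energy of -65.8 kcal/mol at B3LYP-D3(BJ)/def2-SVP in the gas phase, in electronic energy, between the separate, relaxed molecules of the two sides.

What does a second functional give on the same structures, with the same basis set? This step then has a barrier of 8.9 kcal/mol at PBE0-D3(BJ)/def2-SVP//B3LYP-D3(BJ)/def2-SVP in the gas phase, in electronic energy, above the separated molecules. Its two sides are separated by a reaction energy of -75.7 kcal/mol at PBE0-D3(BJ)/def2-SVP//B3LYP-D3(BJ)/def2-SVP in the gas phase, in electronic energy, between the separate, relaxed molecules of the two sides. From B3LYP-D3(BJ)/def2-SVP to PBE0-D3(BJ)/def2-SVP//B3LYP-D3(BJ)/def2-SVP the barrier, counted from the separated molecules, falls by 1.7 kcal/mol; both barriers are in electronic energy in the gas phase.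

What happens when that functional is paired with the other basis set? The saddle point now stands at a barrier of 11.6 kcal/mol at PBE0-D3(BJ)/def2-TZVP//B3LYP-D3(BJ)/def2-SVP in the gas phase, in electronic energy, above the separated molecules. For the two sides the single points yield a reaction energy of -68.9 kcal/mol at PBE0-D3(BJ)/def2-TZVP//B3LYP-D3(BJ)/def2-SVP in the gas phase, in electronic energy, between the separate, relaxed molecules of the two sides.

A third functional remains, and it comes with two basis sets. What does it give with the basis set used so far for the optimisation? The step has a barrier of 14.9 kcal/mol at ωB97X-D/def2-SVP//B3LYP-D3(BJ)/def2-SVP in the gas phase, in electronic energy, above the separated molecules. Its two sides are separated by a reaction energy of -72.0 kcal/mol at ωB97X-D/def2-SVP//B3LYP-D3(BJ)/def2-SVP in the gas phase, in electronic energy, between the separate, relaxed molecules of the two sides. From B3LYP-D3(BJ)/def2-SVP to ωB97X-D/def2-SVP//B3LYP-D3(BJ)/def2-SVP the barrier, counted from the separated molecules, rises by 4.3 kcal/mol; both barriers are in electronic energy in the gas phase.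

And with the remaining basis set, the one with diffuse and polarisation functions in its name? The saddle point stands at a barrier of 17.1 kcal/mol at ωB97X-D/6-311+G(d,p)//B3LYP-D3(BJ)/def2-SVP in the gas phase, in electronic energy, above the separated molecules. For the two sides the single points yield a reaction energy of -65.4 kcal/mol at ωB97X-D/6-311+G(d,p)//B3LYP-D3(BJ)/def2-SVP in the gas phase, in electronic energy, between the separate, relaxed molecules of the two sides. From B3LYP-D3(BJ)/def2-SVP to ωB97X-D/6-311+G(d,p)//B3LYP-D3(BJ)/def2-SVP the barrier, counted from the separated molecules, rises by 6.5 kcal/mol; both barriers are in electronic energy in the gas phase.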